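The step in question is `CC(C)(C)[C@@:5]1(C)[CH:2]=[CH:9][CH2:1][S:3]1(=O)=O>>CC(C)(C)/[C:5](C)=[CH:2]\[CH:9]=[CH2:1].O=[S:3]=O`. Two bonds have to break, C5-S3 and C1-S3, and both of them leave from the sulfur atom S3. No new sigma bond is drawn anywhere in the ring. C5-C2 rises to a double bond, C9-C1 rises to a double bond, and C2-C9 drops to a single bond. The reactant is a five-membered ring, and its quaternary carbon carries a methyl group and a tert-butyl group. The step drawn here, read from left to right, is a cheletropic loss of sulfur dioxide from a 3-sulfolene to a diene.

A sceptic asks what "the barrier" of this step refers to before accepting any figure for it. Which kind of energy is meant? Counted from which point? How far does the figure move from one kind of energy to the next? And where does the path end, relative to its start?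

The convention has to come first: unless something else is named, an energy here is an electronic energy at ωB97M-V/def2-TZVP on geometries from B3LYP-D3(BJ)/def2-SVP in the gas phase, and a barrier is counted from the reactant at its lowest located minimum. For this step, the calculation arrives at a barrier of 41.4 kcal/mol in electronic energy above the reactant at its lowest located minimum at ωB97M-V/def2-TZVP//B3LYP-D3(BJ)/def2-SVP in the gas phase.

That figure leaves out the vibrations, so what happens with zero-point energy included? The saddle point then stands at a barrier of 39.3 kcal/mol in electronic energy with zero-point energy above the reactant at its lowest located minimum at ωB97M-V/def2-TZVP//B3LYP-D3(BJ)/def2-SVP in the gas phase. Counted as a shift, going from electronic energy to electronic energy with zero-point energy at B3LYP-D3(BJ)/def2-SVP in the gas phase lowers the barrier, counted from the reactant at its lowest located minimum, by 2.1 kcal/mol.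

What comes next is the enthalpy. The enthalpy of activation is the heat content of the saddle point minus that of the reactant, each taken at constant pressure with its vibrational and thermal energy included. For this saddle point the calculation finds a barrier of 39.8 kcal/mol in enthalpy above the reactant at its lowest located minimum at ωB97M-V/def2-TZVP//B3LYP-D3(BJ)/def2-SVP in the gas phase. As a shift, going from electronic energy to enthalpy at B3LYP-D3(BJ)/def2-SVP in the gas phase lowers the barrier, counted from the reactant at its lowest located minimum, by 1.6 kcal/mol.

And the free energy? Here the step has a barrier of 38.0 kcal/mol in free energy (harmonic, 1 atm) above the reactant at its lowest located minimum at ωB97M-V/def2-TZVP//B3LYP-D3(BJ)/def2-SVP in the gas phase. As a shift, going from electronic energy to free energy (harmonic, 1 atm) at B3LYP-D3(BJ)/def2-SVP in the gas phase lowers the barrier, counted from the reactant at its lowest located minimum, by 3.4 kcal/mol.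

What does the treatment of the low modes do to this figure? That treatment brings a barrier of 38.3 kcal/mol in free energy (low modes after Grimme, 1 atm) above the reactant at its lowest located minimum at ωB97M-V/def2-TZVP//B3LYP-D3(BJ)/def2-SVP in the gas phase.

One choice remains open, the standard state. With the harmonic treatment, the step shows a barrier of 38.0 kcal/mol in free energy (harmonic, 1 M) above the reactant at its lowest located minimum at ωB97M-V/def2-TZVP//B3LYP-D3(BJ)/def2-SVP in the gas phase. With the low modes treated as above, it shows a barrier of 38.3 kcal/mol in free energy (low modes after Grimme, 1 M) above the reactant at its lowest located minimum at ωB97M-V/def2-TZVP//B3LYP-D3(BJ)/def2-SVP in the gas phase.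

Where does the step lead? The step has an 18.1 kcal/mol reaction energy in electronic energy between the minima at the two ends of the path at ωB97M-V/def2-TZVP//B3LYP-D3(BJ)/def2-SVP in the gas phase. The step also has a 6.9 kcal/mol reaction energy in electronic energy between the minima at the two ends of the path at B3LYP-D3(BJ)/def2-SVP in the gas phase.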